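`C[C:2]1=[C:5](N)[NH:7][CH2:3][CH2:9]O1`

Student: If a paper quotes a barrier for this ring contraction, how does that figure depend on the level at which it was obtained?

Tutor: Start with the bonds. C9-C2 forms and C9-C3 breaks; those are the two events that the drawn structures demand. The reactant `C[C:2]1=[C:5](N)[NH:7][CH2:3][CH2:9]O1` is a six-membered ring. In it the ring oxygen is bonded to C2 and to C9, C9 is bonded to C3, C3 to N7, N7 to C5, and C5 is joined to C2 by a double bond. C2 carries a methyl group and C5 an amino group.

Now let C9 give up C3 and attach itself to C2. The ring oxygen, C2 and C9 then make up a three-membered ring, and C2 holds four single bonds. C5-C2 drops to a single bond, while C5 and N7 are drawn with a double bond in the product `C[C@:2]1(/[C:5](N)=[NH+:7]\[CH2-:3])O[CH2:9]1`. C3 is left as a terminal methylene end on N7, drawn with a negative formal charge next to the positive one on N7. The whole change reads `C[C:2]1=[C:5](N)[NH:7][CH2:3][CH2:9]O1>>C[C@:2]1(/[C:5](N)=[NH+:7]\[CH2-:3])O[CH2:9]1`.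

The saddle point and the minima on both sides of it were optimised at B3LYP-D3(BJ)/def2-SVP, and each of the other levels is a single point on those structures. Before any energy we need a convention: energies are given in electronic energy at B3LYP-D3(BJ)/def2-SVP in the gas phase, unless something else is named, and a barrier is counted from the minimum at the reactant end of the path.

Three questions are open. What happens to the barrier when the dispersion term is left off? What happens at each of the two levels with the other basis set? And how high is the barrier at each level?

Take the shifts one level at a time. For the plain variant, going from B3LYP-D3(BJ)/def2-SVP to B3LYP/def2-SVP//B3LYP-D3(BJ)/def2-SVP, in electronic energy in the gas phase, moves the barrier, counted from the minimum at the reactant end of the path, by 0.0 kcal/mol, which counts as about the same. For the next level in the row, going from B3LYP-D3(BJ)/def2-SVP to M06-2X/def2-TZVP//B3LYP-D3(BJ)/def2-SVP, in electronic energy in the gas phase, raises the barrier, counted from the minimum at the reactant end of the path, by 3.7 kcal/mol. For the remaining one, going from B3LYP-D3(BJ)/def2-SVP to ωB97M-V/def2-TZVP//B3LYP-D3(BJ)/def2-SVP, in electronic energy in the gas phase, raises the barrier, counted from the minimum at the reactant end of the path, by 5.2 kcal/mol.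

With the shifts in hand, we can turn to the barriers themselves, in the same order of levels: on the geometries optimised at B3LYP-D3(BJ)/def2-SVP, the saddle point's and those of the minima on both sides, the barrier in electronic energy above the minimum at the reactant end of the path in the gas phase comes to 85.0 kcal/mol at B3LYP-D3(BJ)/def2-SVP, 84.9 kcal/mol at B3LYP/def2-SVP, 88.7 kcal/mol at M06-2X/def2-TZVP and 90.1 kcal/mol at ωB97M-V/def2-TZVP.

The other quantity is the energy of the ring-contracted product relative to the reactant. At the geometry's own level the calculation finds a reaction energy in electronic energy between the minima at the two ends of the path at B3LYP-D3(BJ)/def2-SVP in the gas phase that comes to 54.1 kcal/mol. The variant that leaves off the dispersion term has a reaction energy in electronic energy between the minima at the two ends of the path at B3LYP/def2-SVP//B3LYP-D3(BJ)/def2-SVP in the gas phase that comes to 53.9 kcal/mol. Next comes a reaction energy in electronic energy between the minima at the two ends of the path at M06-2X/def2-TZVP//B3LYP-D3(BJ)/def2-SVP in the gas phase that comes to 55.6 kcal/mol. The row closes with a reaction energy in electronic energy between the minima at the two ends of the path at ωB97M-V/def2-TZVP//B3LYP-D3(BJ)/def2-SVP in the gas phase that comes to 57.9 kcal/mol.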